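`CC(=O)C[N+:1]([B-:6](F)(F)[CH2:8][CH:7]=[CH2:2])=[CH2:4]`

Notes to self on what "the barrier" means for one saddle point. N1 carries three groups: a methylene leading to a methyl ketone, the boron B6, and a double bond to the methylene C4. B6 holds two fluorines and an allyl chain, with C8 on boron, then C7, then the terminal C2. Formal charges: plus on N1, minus on B6. The reaction as drawn: `CC(=O)C[N+:1]([B-:6](F)(F)[CH2:8][CH:7]=[CH2:2])=[CH2:4]>>CC(=O)C[N:1]([B:6](F)F)[CH2:4][CH2:2][CH:7]=[CH2:8]`. The step drawn here, read from left to right, is a transfer of the allyl group from boron to the imine carbon within the adduct of an allylborane with an imine, over a ring of six, giving an aminoborane.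

C2-C4 forms and C8-B6 breaks. C7-C8 rises to a double bond. C2-C7 drops to a single bond, and N1-C4 drops to a single bond. Both formal charges are gone from the drawn product. At the transition state the reacting atoms form a ring of six atoms, a boat.

How high is this saddle point above the reactant? And how many different numbers can rightly be called its barrier?

For these notes, unless something else is named, an energy here is an electronic energy at ωB97M-V/def2-TZVP on geometries from B3LYP-D3(BJ)/def2-SVP in the gas phase and a barrier is counted from the reactant at its lowest located minimum. The calculation gives the saddle point a 16.5 kcal/mol barrier at ωB97M-V/def2-TZVP//B3LYP-D3(BJ)/def2-SVP in the gas phase, in electronic energy, above the reactant at its lowest located minimum. Next comes a 16.5 kcal/mol barrier at ωB97M-V/def2-TZVP//B3LYP-D3(BJ)/def2-SVP in the gas phase, in electronic energy with zero-point energy, above the reactant at its lowest located minimum. After that comes a 15.9 kcal/mol barrier at ωB97M-V/def2-TZVP//B3LYP-D3(BJ)/def2-SVP in the gas phase, in enthalpy, above the reactant at its lowest located minimum. Free energy is the next kind, and here the step has a 17.7 kcal/mol barrier at ωB97M-V/def2-TZVP//B3LYP-D3(BJ)/def2-SVP in the gas phase, in free energy (harmonic, 1 atm), above the reactant at its lowest located minimum. Going from electronic energy to free energy (harmonic, 1 atm) at B3LYP-D3(BJ)/def2-SVP in the gas phase raises the barrier, counted from the reactant at its lowest located minimum, by 1.2 kcal/mol. A different treatment of the low modes gives a 17.4 kcal/mol barrier at ωB97M-V/def2-TZVP//B3LYP-D3(BJ)/def2-SVP in the gas phase, in free energy (low modes after Grimme, 1 atm), above the reactant at its lowest located minimum.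

A standard state is the reference concentration or pressure at which each species is taken when its free energy is quoted, and for a dissolved species that reference is a fixed concentration. Moving to that reference in the harmonic treatment gives a 17.7 kcal/mol barrier at ωB97M-V/def2-TZVP//B3LYP-D3(BJ)/def2-SVP in the gas phase, in free energy (harmonic, 1 M), above the reactant at its lowest located minimum. The counterpart for the other low-mode treatment is a 17.4 kcal/mol barrier at ωB97M-V/def2-TZVP//B3LYP-D3(BJ)/def2-SVP in the gas phase, in free energy (low modes after Grimme, 1 M), above the reactant at its lowest located minimum.

That leaves where the step leads. The step carries a -28.0 kcal/mol reaction energy at ωB97M-V/def2-TZVP//B3LYP-D3(BJ)/def2-SVP in the gas phase, in electronic energy, between the minima at the two ends of the path. It also carries a -26.6 kcal/mol reaction energy at B3LYP-D3(BJ)/def2-SVP in the gas phase, in electronic energy, between the minima at the two ends of the path.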